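The bonds to be made and broken can be read from the labels of the reaction as drawn: `[CH3:3][OH:8].C[C:7](C)=[N:5]CC#N>>[CH2:3]=[O:8].C[CH:7](C)[NH:5]CC#N`. The step drawn here, read from left to right, is an uncatalysed transfer of two hydrogens from an alcohol to an imine. Two bonds have to form, H3-C7 and H8-N5, and two have to break, H3-C3 and O8-H8. The alcohol is methanol, `[CH3:3][OH:8]`: C3 carries three hydrogens, of which H3 is the one that moves, and its oxygen, O8, carries H8. The other two hydrogens on C3 take no part in the bond changes. The imine, `C[C:7](C)=[N:5]CC#N`, is an open chain with one carbon-nitrogen double bond, C7-N5. C7 carries two methyl groups and no hydrogen. N5 carries a methylene group, which is joined to a cyano group, and N5 bears no hydrogen either. Neither molecule contains a ring, and both are drawn neutral, with no formal charge on any atom. The cyano group and the two methyl groups are drawn unchanged on both sides of the arrow. H3 passes from carbon C3 to carbon C7, and H8 passes from oxygen O8 to nitrogen N5. C3-O8 rises to a double bond, and C7-N5 drops to a single bond. The products are formaldehyde, `[CH2:3]=[O:8]`, in which C3 bears two hydrogens and a double bond to O8, and the secondary amine `C[CH:7](C)[NH:5]CC#N`, in which C7 now bears the former H3 and N5 now bears the former H8.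

Electronic energies in the gas phase, barriers from the separated molecules; both levels on geometries from B3LYP-D3(BJ)/def2-SVP. At B3LYP/def2-SVP this step's barrier is 25.4 kcal/mol, at B3LYP-D3(BJ)/def2-SVP 18.8 kcal/mol: a move by -6.6 kcal/mol. For that change the class's median is -6.5 kcal/mol over 76 steps computed alike; eight of ten lie between -7.9 kcal/mol and -5.5 kcal/mol; this step lies inside that span. The barrier at B3LYP/def2-SVP with the class's median added came within 1.4 kcal/mol of the barrier at B3LYP-D3(BJ)/def2-SVP in eight of ten or more of these steps: allow for as much on a next step of the class. For this step too the sum came within the allowance: 18.9 kcal/mol, 0.1 kcal/mol from its barrier at B3LYP-D3(BJ)/def2-SVP; without the median added the miss is 6.6 kcal/mol; this step is one of the 76 steps counted. With the geometries unchanged, a better level, ωB97M-V/def2-TZVP, gives this step a barrier of 30.2 kcal/mol.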